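The forecaster saw the two structures, the bonds that change, the level, the medium and what was asked; it saw no number of the calculation.

The step drawn here, read from left to right, is a 1,3-dipolar cycloaddition of a nitrile oxide to an alkene.

Partner A is `C[Si](C)(C)[C:5]#[N+:3][O-:2]`, which bears O2, N3 and C5, and partner B is `[CH2:8]=[C:6](C)F`, which bears C6 and C8.

What do the structures show? C5 carries the trimethylsilyl group and is joined to N3, and N3 is joined to O2. C8 is the methylene end of partner B, and C6 carries the methyl group and the fluorine. C5-C8 and O2-C6 are the two bonds that form, so the product holds a five-membered ring.

How hard should the step be? The forecaster reasoned that the trimethylsilyl group would slow the approach of the partners. Fluorine should make partner B a poorer partner for the carbon-carbon bond, and it should also help stabilise positive character at the carbon that bonds to oxygen. The forecaster thought that these two effects would pull in opposite directions. The forecaster also thought that organising two partners into a cyclic transition state would add a penalty in free energy.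

What should the transition state look like? The forecaster expected the carbon-carbon bond to be the more advanced one, since the main orbital interaction should lie there. The carbon-oxygen bond should trail, since it forms at the substituted carbon. The forecaster reasoned that a strongly exergonic step would have an early transition state with the ring only partly formed.

How far apart are the reacting atoms at the saddle point? The optimised structure has C5-C8 at 2.15 Å at the transition state, set against C5-C8 at 1.51 Å at the product end of the path. The blind forecast of 2.20 Å for C5-C8 at the transition state was 0.05 Å too long, which counts as a hit.

The oxygen side comes next. Here the calculation has O2-C6 at 2.29 Å, and the path ends with O2-C6 at 1.41 Å at the product end of the path. The blind forecast of 2.40 Å for O2-C6 at the transition state was 0.11 Å too long, which counts as a hit.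

What of the bonds themselves? Charges are IAO charges and bond orders are Wiberg bond orders in the IAO basis, at B3LYP-D3(BJ)/def2-SVP. The two new bonds stand at a C5-C8 bond order of 0.36 at the transition state and an O2-C6 bond order of 0.22. The bonds within the partners carry a C5-N3 bond order of 2.10, a C8-C6 bond order of 1.54 and an N3-O2 bond order of 1.39. C5-C8 stands at 35% of its change in bond order, and O2-C6 stands at 22% of its change in bond order. The two forming bonds have made 29% of their change in bond order on average. The blind forecast that the transition state would be early holds: the transition state is early.

As for the sequence, along the path C5-C8 changes before O2-C6, and along the path the bonds change in one stage.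

How do the frontier orbitals of the partners line up? The gap from the HOMO of partner A to the LUMO of partner B at B3LYP-D3(BJ)/def2-SVP, 7.5 eV, is larger than the gap from the HOMO of partner B to the LUMO of partner A at B3LYP-D3(BJ)/def2-SVP, 6.9 eV. Charge moves accordingly in the computed saddle point: partner A has taken up 0.06 e of charge at the transition state, and partner B has given up 0.06 e of charge at the transition state.

What remains is the energy of the step. What follows is free energy (harmonic, 1 atm) at ωB97M-V/def2-TZVP on geometries from B3LYP-D3(BJ)/def2-SVP in the gas phase wherever nothing else is named, with each barrier counted from the complex of the two partners. For the step as a whole the calculation has a reaction energy of -31.5 kcal/mol in free energy (harmonic, 1 atm) between the minima at the two ends of the path at ωB97M-V/def2-TZVP//B3LYP-D3(BJ)/def2-SVP in the gas phase.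

How high is the pass? With the saddle point and the minima on both sides kept as optimised at B3LYP-D3(BJ)/def2-SVP, the barrier in free energy (harmonic, 1 atm) above the complex of the two partners in the gas phase comes to 25.8 kcal/mol at B3LYP-D3(BJ)/def2-SVP, 27.7 kcal/mol at B3LYP/6-31G(d), 27.4 kcal/mol at M06-2X/6-311+G(d,p), 24.3 kcal/mol at PBE0-D3(BJ)/def2-TZVP and 27.3 kcal/mol at ωB97M-V/def2-TZVP. The blind forecast of 18.0 kcal/mol for the barrier in free energy (harmonic, 1 atm) above the complex of the two partners at ωB97M-V/def2-TZVP//B3LYP-D3(BJ)/def2-SVP in the gas phase was 9.3 kcal/mol too low.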